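Every bond stays put in these notes: whatever is connected at the start is connected at the finish, and the drawing on the left is the drawing on the right. The step, each time, is the passage of two joined aromatic rings through one plane. All that changes is how the ring faces point relative to each other, and the atoms to watch are the ones flanking the axis on each ring. The origin of both geometries and energies is OrbMol v2, a neural network potential. For each molecule I track the same list: what flanks the axis, who passes whom, the angle between the rings, and any neighbouring ring that joins in.

Start with `O=C(NC1CCCCCC1)c1cc[c:3](-[c:7]2ccc(Cl)cc2)[c:6](-[c:4]2[c:5](Cl)cc(Cl)c[cH:8]2)[n:2]1`, case A. Its core is a pyridine ring, and the carbon on the far side of N2 from C6 holds an amide whose nitrogen sits on a saturated carbon ring. C6-C4 ties that pyridine to a phenyl ring with chlorine on it. Around C6-C4 of case A, N2 is bare, C3 bears an aryl ring, C8 bears a hydrogen and C5 bears a chlorine. Going through the plane brings C3 of case A past C8 and N2 past C5. The angle between the two ring planes of case A goes from about 65° at the outset to 1° at the top and to about 65° at the finish. At the top, where C3 of case A meets C8, C7···H8 is down to 2.13 Å. The group joined through C3-C7 of case A turns as well. The potential stands in for ωB97M-V/def2-TZVPD.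

Then `F[c:11]1ccc[c:14]([F:16])[c:12]1-[c:15]1[n:10](-[c:9]2ccccc2Cl)cn[c:13]1Cl`, case B. This one carries no amide at all. Its core is an imidazole ring, and C12-C15 ties that imidazole to a phenyl ring with fluorine on it. Around C12-C15 of case B, C13 bears a chlorine, N10 bears an aryl ring, C14 bears a fluorine and C11 bears a fluorine. At the top C14 of case B faces N10 and C11 faces C13. The twist about C12-C15 of case B is about 60° at the outset, 3° at the top and about 60° at the finish. Where C14 of case B passes N10, the nearest approach is F16···C9 at 2.44 Å. A turn about N10-C9 of case B comes with the motion.

Last comes `C[C@H]1CC[C@@H](NC(=O)c2n[n:24](-[c:23]3ccc(Cl)cc3)[c:19](-[c:22]3[c:17]([Cl:20])cc(Cl)c[cH:18]3)[n:21]2)CC1`, case C. Its core is a triazole ring, and the ring carbon away from the axis holds an amide whose nitrogen sits on a cyclohexane ring with a methyl group at the opposite ring position. C22-C19 ties that triazole to a phenyl ring with chlorine on it. Around C22-C19 of case C, C18 bears a hydrogen, C17 bears a chlorine, N21 is bare and N24 bears an aryl ring. At the top C17 of case C faces N21 and C18 faces N24. The twist about C22-C19 of case C moves from about 65° through 0° at the top to about 65°. At the top, where C17 of case C meets N21, Cl20···N21 is down to 2.89 Å. A turn about N24-C23 of case C comes with the motion.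

Laid side by side, the cores run pyridine, imidazole, triazole, each paired with a halogen-bearing phenyl ring. A single way over the top was found for each molecule, and others may exist. How do the barriers rank across the set? Barriers count from the starting minimum, as gas-phase electronic energy. The calculation finds a 12.2 kcal/mol barrier for case A. Each barrier comes from one starting conformer only. The end of case A lies at 0.1 kcal/mol against the start, which counts as level. Next on the page is a 21.1 kcal/mol barrier for case B. The end of case B lies at 0.5 kcal/mol against the start, which counts as level. The list closes with a saddle point 7.0 kcal/mol above the start for case C. End minus start of case C is 0.1 kcal/mol, too little to call one the lower. The barriers rise in the order case C, case A, case B. A note to self on reading that order, before moving on to the next set. These molecules differ in more than the groups next to the axis.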